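A: First glance at the drawing: `C/[C:6](=[N:4]/[CH:3](C)C)[C:8](C)(C)O>>C[CH:8](C)O.C[C-:6]=[N+:4]=[C:3](C)C`. The forecaster thought of a unimolecular fragmentation of an imine.

B: Read the atoms for me before we go on.

A: C6 is the imine carbon, double-bonded to N4. N4 carries C3, the methine carbon of an isopropyl group, and H3 sits on C3. C8 is bonded to C6 and carries two methyl groups and a hydroxyl group. C8-H3 forms, C8-C6 and C3-H3 break, and C3-N4 rises to a double bond.

B: What did the forecaster make of those changes?

A: It reasoned that C8-C6 was a strong bond. It mistakenly expected neither of the two carbons to gain a stabilized radical or a conjugated anion: a radical at C8 would in fact be stabilized by its hydroxyl and methyl groups. It also thought that C3-H3 was a strong bond, and that it was not polarized toward the acceptor. The forecaster pictured the hydrogen reaching C8 at a bent, compressed angle.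

B: And the fragment with the formal charges?

A: The forecaster argued that a zwitterionic cumulene would make the reaction strongly endothermic. It concluded that the saddle point would have to resemble that fragment closely. It guessed a figure for the barrier, a late transition state, a stretched C3-H3 and an already short C8-H3.

B: Then let us go to the calculation. How do the two ends of the path compare?

A: What follows is electronic energy at B3LYP-D3(BJ)/def2-SVP in the gas phase wherever nothing else is named, with each barrier counted from the minimum at the reactant end of the path. The step carries a 36.6 kcal/mol reaction energy in electronic energy between the minima at the two ends of the path at B3LYP-D3(BJ)/def2-SVP in the gas phase.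

B: And how high is the pass between them?

A: The climb comes out as a barrier in electronic energy above the minimum at the reactant end of the path at B3LYP-D3(BJ)/def2-SVP in the gas phase that comes to 82.2 kcal/mol. The blind forecast of 55.0 kcal/mol for the barrier in electronic energy above the minimum at the reactant end of the path at B3LYP-D3(BJ)/def2-SVP in the gas phase was 27.2 kcal/mol too low.

B: Where does the migrating hydrogen stand?

A: Take the bond it leaves. The optimised structures have C3-H3 measuring 1.11 Å at the reactant end of the path and C3-H3 measuring 1.34 Å at the transition state. The forecast of 1.45 Å for C3-H3 was 0.11 Å too long. On the receiving side, the path ends with C8-H3 measuring 1.10 Å at the product end of the path, against C8-H3 measuring 1.46 Å at the transition state. The forecast of 1.35 Å for C8-H3 was 0.11 Å too short.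

B: And the carbon-carbon bond that is cut?

A: It goes from C8-C6 measuring 1.55 Å at the reactant end of the path to C8-C6 measuring 2.56 Å at the transition state.

B: Does anything sit between the two ends?

A: The path runs in one stage.

B: How far has each bond come, then?

A: The bond orders are of Wiberg's kind, in the IAO basis and the charges are IAO charges. The calculation has a bond order of 0.26 for C8-C6 at the transition state, a bond order of 0.49 for C3-H3 and a bond order of 0.44 for C8-H3. Beside them stands a bond order of 1.13 for C3-N4.

B: What about the charges on the two carbons of the cut bond?

A: C8 shows a charge of 0.21 e on C8 at the reactant end of the path and a charge of 0.11 e on C8 at the transition state. C6 shows a charge of 0.17 e on C6 at the reactant end of the path and a charge of 0.09 e on C6 at the transition state.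

B: Put the bond orders on a common scale for me.

A: C8-C6 has covered 72% of the way to its product bond order. C3-H3 has covered 47% of the way to its product bond order. C8-H3 has covered 48% of the way to its product bond order. The three forming and breaking bonds have made 56% of their change in bond order on average. The blind forecast that the transition state would be late does not hold: the saddle point is central. With the geometries unchanged, a better level, ωB97M-V/def2-TZVP, gives this step a barrier of 90.5 kcal/mol and a reaction energy of +44.0 kcal/mol.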